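`C[CH2:8]/[CH:9]=[N:1]\[CH2:3]N`

An amino group sits on C3 and a methyl group on C8 in the imine `C[CH2:8]/[CH:9]=[N:1]\[CH2:3]N`, and N1 stands between C3 and C9, joined to C9 by a double bond. The step, with its named atoms, is `C[CH2:8]/[CH:9]=[N:1]\[CH2:3]N>>N[CH:3]=[N+:1]=[CH-:9].C[CH3:8]`. The steps of its class are taken from two public data sets and computed anew: those in which the same pattern of bonds between the same elements forms, breaks and changes in order.

What does each reacting atom carry at the start? C3 is a methylene carbon: it bears the amino group, H3, one further hydrogen and its single bond to N1. C9 bears one hydrogen and is bonded to C8 and N1. C8 is the methylene carbon of an ethyl chain, with two hydrogens of its own besides H3's future place, and it holds the methyl group and C9. N1 bears no hydrogen. The starting molecule is neutral, open-chain and without formal charges.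

Which bonds change? C8-C9 breaks, and the ethyl chain is cut from the imine carbon. C3-H3 breaks as well. C8-H3 forms, so H3 passes from C3 to the carbon that has just been cut away. C3-N1 rises to a double bond. All four changes belong to this one step.

What comes out? The reaction gives two molecules. One is ethane, `C[CH3:8]`, in which C8 now bears the former H3 and has become a second methyl group. The other is `[CH-:9]=[N+:1]=[CH:3]N`, neutral overall: N1 now carries two double bonds and a formal positive charge, and C9, bonded to N1 alone, bears one hydrogen and a formal negative charge. C3 retains the amino group and one hydrogen.

On geometries from B3LYP-D3(BJ)/def2-SVP throughout: electronic energies in the gas phase, with barriers from the minimum at the reactant end of the path. Between M06-2X/def2-TZVP and ωB97M-V/def2-TZVP this step's barrier moves by -0.1 kcal/mol: from 93.8 kcal/mol to 93.7 kcal/mol. Among the 79 steps of its class computed alike the median move is +0.4 kcal/mol; between -0.1 kcal/mol and +0.8 kcal/mol lie eight of ten: this step lies at the lower edge of that span. The class's median move, +0.4 kcal/mol, is small: what counts on a next step of this class computed alike is the allowance: the barrier at M06-2X/def2-TZVP with the median added came within 0.5 kcal/mol of the barrier at ωB97M-V/def2-TZVP in eight of ten or more of these steps. This step's own sum, 94.2 kcal/mol, misses its barrier at ωB97M-V/def2-TZVP by 0.5 kcal/mol: within the allowance; with nothing added the two barriers lie 0.1 kcal/mol apart; this step is itself among the 79 steps counted.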